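In `COC[C:1](=[CH2:2])[CH2:6][O:9][S@@:4](C)=O>>COC[C:1]([CH2:2][S:4](C)(=O)=[O:9])=[CH2:6]`, the bond to be made is C2-S4 and the bond to be broken is C6-O9. The step drawn here, read from left to right, is a [2,3] rearrangement of an allyl sulfinate to an allyl sulfone. In the reactant, C1 is an alkene carbon that carries a methoxymethyl group, a double bond to the methylene end C2 and a single bond to the methylene carbon C6. C6 bears O9, and O9 links it to S4. S4 carries a methyl group and a doubly bonded oxygen in addition to O9, and it is drawn with a defined configuration. At the saddle point the reacting atoms form a ring of five atoms. In the product, C2-C1 drops to a single bond, C1-C6 rises to a double bond and O9-S4 rises to a double bond. C6 is now the methylene end of the alkene, C2 is a methylene carbon bound to C1 and S4, and S4 bears the methyl group and two doubly bonded oxygens, one of them O9. Gas phase, electronic energies, barriers from the reactant at its lowest located minimum; the geometries come from B3LYP-D3(BJ)/def2-SVP. This step's barrier is 39.9 kcal/mol at B3LYP/def2-SVP and 38.1 kcal/mol at B3LYP-D3(BJ)/def2-SVP: it moves by -1.8 kcal/mol. In its class 98 steps are computed alike, median move -1.2 kcal/mol; eight of ten of those steps lie between -2.2 kcal/mol and +0.3 kcal/mol: this step lies inside that span. In size the class's median move, -1.2 kcal/mol, stays under the allowance, so the allowance matters more; on a next step computed alike the B3LYP/def2-SVP barrier and the class's median together estimate the barrier that B3LYP-D3(BJ)/def2-SVP would give, allowance 1.5 kcal/mol: eight of ten or more of the counted steps lay inside. Taken as it is, this step's barrier at B3LYP/def2-SVP misses the one at B3LYP-D3(BJ)/def2-SVP by 1.8 kcal/mol; after the median is added the sum, 38.7 kcal/mol, stands 0.6 kcal/mol away, within the allowance. This step is itself among the 98 steps counted.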